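The bonds to be made and broken in `C[C:7]1(C)[N:5]=[N:4][C:3](CC(F)(F)F)(CC(F)(F)F)[S:2]1>>C[C:7](C)=[S+:2][C-:3](CC(F)(F)F)CC(F)(F)F.[N:5]#[N:4]` are C7-N5 and N4-C3, both of which break; no atoms that stand apart in the reactant become bonded. As drawn, from left to right, this step is a loss of dinitrogen from a 2,5-dihydro-1,3,4-thiadiazole to a reactive thiocarbonyl ylide, which goes on to a thiirane in the Barton-Kellogg olefination. The reactant is a neutral five-membered ring with no formal charges. In it, S2 is joined to both C3 and C7, N4 is joined to C3, N5 is joined to C7, and a double bond links N4 and N5. C7 carries two methyl groups. C3 carries two identical side chains, each a methylene group joined to a trifluoromethyl group. Neither C3 nor C7 bears a hydrogen atom. Breaking C7-N5 and N4-C3 opens the ring at two bonds and gives N5 and N4 as a separate molecule of dinitrogen. N5-N4, drawn double in the ring, is drawn triple in that product. The other product is an open chain in which S2 stands between C7 and C3. C7-S2 rises to a double bond, and the two methyl groups remain the substituents of C7 in this new double bond. S2 carries a formal positive charge and C3, its neighbour, a formal negative charge, which leaves this product neutral overall. C3 in this product has three bonded neighbours: S2 and the methylene carbons of the two side chains. Each barrier stands above the reactant at its lowest located minimum; nothing was optimised in a solvent model: the gas-phase geometries are kept, and the energy in such a model is computed on them as they are; the barriers told here are electronic energies, all at B3LYP-D3(BJ)/def2-SVP. For this step a barrier of 29.0 kcal/mol in a conductor-like polarizable continuum model of acetonitrile stands beside one of 29.4 kcal/mol in the SMD (solvation model based on density) continuum model of acetonitrile; that makes a shift of +0.4 kcal/mol. Across the 33 steps counted in this class, this change of model moves the barrier by +0.9 kcal/mol in the median; +0.4 kcal/mol to +1.2 kcal/mol covers eight of ten steps; this step is one of the counted; it lies at the lower edge of that span. When a further step of the class is taken up, its barrier in the conductor-like model of acetonitrile plus 0.9 kcal/mol stands for the one in the SMD model of acetonitrile, the margin being 0.5 kcal/mol, the farthest that the span runs from its median; the margin is on the shift alone, not on how true either model is; with 0.5 kcal/mol of margin on 0.9 kcal/mol, eight cases of ten share the sign of the shift, while its size runs from +0.4 kcal/mol to +1.2 kcal/mol. Carried out on this step, the rule gives 29.0 kcal/mol plus 0.9 kcal/mol, that is 29.9 kcal/mol, and the calculation in the SMD model of acetonitrile has 29.4 kcal/mol; the gap, 0.5 kcal/mol, lies inside the margin; without the 0.9 kcal/mol of the rule the gap is 0.4 kcal/mol, the smaller of the two: here the 0.9 kcal/mol takes the estimate further off.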